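We start with what the drawing hands us: `COC(=O)[C:9]1=[C:6](c2ccc(Cl)cc2)[C@@H:1]2O[C@H:8]1[CH:4]=[CH:3]2>>COC(=O)[c:9]1[c:6](-c2ccc(Cl)cc2)[cH:1]o[cH:8]1.[CH:3]#[CH:4]`. C9 carries the ester group, C6 carries the para-chlorophenyl group, and a double bond joins C9 and C6. C1 is bonded to C6, C8 is bonded to C9, and an oxygen bridges C1 and C8. C3 and C4, joined by a double bond, carry hydrogen alone. Two bonds must break, C1-C3 and C8-C4, and on the right C3 and C4 leave as `C#C` while the other atoms stay in `COC(=O)c1cocc1-c1ccc(Cl)cc1`.

As drawn, from left to right, this step is a retro-Diels-Alder loss of an alkyne from a 7-oxanorbornadiene to a furan.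

The saddle point and the minima on both sides were optimised at B3LYP-D3(BJ)/def2-SVP in the gas phase, and every other level here is a single point on those geometries. So we have some questions for the board. How high is the saddle point that breaks C1-C3 and C8-C4? How far does that number differ when we change the level on the same geometries? And what energy lies between the two sides of the step?

For everything we write down from here on, energies are given in electronic energy at B3LYP-D3(BJ)/def2-SVP in the gas phase, unless something else is named, and a barrier is counted from the reactant at its lowest located minimum.

Let us take the shifts one single point at a time, before any barrier stands on the board. To open, in electronic energy in the gas phase, the change from B3LYP-D3(BJ)/def2-SVP to M06-2X/def2-TZVP//B3LYP-D3(BJ)/def2-SVP moves the barrier, counted from the reactant at its lowest located minimum, by 0.8 kcal/mol, which counts as about the same. Turning to the second single point, in electronic energy in the gas phase, the change from B3LYP-D3(BJ)/def2-SVP to PBE0-D3(BJ)/def2-TZVP//B3LYP-D3(BJ)/def2-SVP raises the barrier, counted from the reactant at its lowest located minimum, by 3.5 kcal/mol. With the third single point, in electronic energy in the gas phase, the change from B3LYP-D3(BJ)/def2-SVP to ωB97X-D/6-311+G(d,p)//B3LYP-D3(BJ)/def2-SVP raises the barrier, counted from the reactant at its lowest located minimum, by 3.8 kcal/mol. And for the fourth, in electronic energy in the gas phase, the change from B3LYP-D3(BJ)/def2-SVP to ωB97X-D/def2-SVP//B3LYP-D3(BJ)/def2-SVP raises the barrier, counted from the reactant at its lowest located minimum, by 5.4 kcal/mol.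

With the shifts written down, we turn to the barriers themselves, in the same order of levels, opening with the level of the geometries. The barrier in electronic energy above the reactant at its lowest located minimum in the gas phase, always with the saddle point and the minima on both sides as optimised at B3LYP-D3(BJ)/def2-SVP, comes to 40.3 kcal/mol at B3LYP-D3(BJ)/def2-SVP, 39.4 kcal/mol at M06-2X/def2-TZVP, 43.7 kcal/mol at PBE0-D3(BJ)/def2-TZVP, 44.0 kcal/mol at ωB97X-D/6-311+G(d,p) and 45.6 kcal/mol at ωB97X-D/def2-SVP.

Now the two sides of the step, with the furan and the two-carbon fragment as separate molecules. The calculation gives a reaction energy of 19.9 kcal/mol in electronic energy between the separate, relaxed molecules of the two sides at B3LYP-D3(BJ)/def2-SVP in the gas phase. Next on the board stands a reaction energy of 15.1 kcal/mol in electronic energy between the separate, relaxed molecules of the two sides at M06-2X/def2-TZVP//B3LYP-D3(BJ)/def2-SVP in the gas phase. Beside it we write a reaction energy of 25.2 kcal/mol in electronic energy between the separate, relaxed molecules of the two sides at PBE0-D3(BJ)/def2-TZVP//B3LYP-D3(BJ)/def2-SVP in the gas phase. The remaining two entries are a reaction energy of 19.3 kcal/mol in electronic energy between the separate, relaxed molecules of the two sides at ωB97X-D/6-311+G(d,p)//B3LYP-D3(BJ)/def2-SVP in the gas phase and a reaction energy of 22.6 kcal/mol in electronic energy between the separate, relaxed molecules of the two sides at ωB97X-D/def2-SVP//B3LYP-D3(BJ)/def2-SVP in the gas phase.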